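From `C/[CH:2]=[CH:5]/[CH2:8][SiH2:1]c1ccc(Br)cc1>>C[C@@H:2]([CH:5]=[CH2:8])[SiH2:1]c1ccc(Br)cc1` I read the bonds first. Si1-C2 forms and Si1-C8 breaks. The chain of C2, C5 and C8 has to change as well: C5-C2 drops to a single bond and C8-C5 rises to a double bond. The step drawn here, read from left to right, is a 1,3-silyl shift of an allylsilane.

I check what stays put. Silicon keeps its two hydrogens and its bromophenyl ring. The methyl group stays on C2. C2 ends up with four different groups, and C8 ends as a methylene end.

So silicon leaves one end of the chain and arrives at the other. How high is the saddle point between those two ends? From which minimum do I count it? How far does the number move when the geometries stay and the level changes?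

I need an energy now. Energies are given in electronic energy at ωB97M-V/def2-TZVP//B3LYP-D3(BJ)/def2-SVP in the gas phase, unless something else is named, and a barrier is counted from the reactant at its lowest located minimum. The climb to the saddle point comes out as a 46.0 kcal/mol barrier in electronic energy above the reactant at its lowest located minimum at ωB97M-V/def2-TZVP//B3LYP-D3(BJ)/def2-SVP in the gas phase.

Now the starting point. The minimum at the reactant end of the path is a starting point of its own. From that minimum the calculation has a 45.6 kcal/mol barrier in electronic energy above the minimum at the reactant end of the path at ωB97M-V/def2-TZVP//B3LYP-D3(BJ)/def2-SVP in the gas phase.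

Next, the level. I hold the structures still and go through all five. With the saddle point and the minima on both sides kept as optimised at B3LYP-D3(BJ)/def2-SVP, the barrier in electronic energy above the reactant at its lowest located minimum in the gas phase comes to 48.7 kcal/mol at B3LYP-D3(BJ)/def2-SVP, 47.4 kcal/mol at B3LYP-D3(BJ)/def2-TZVP, 45.4 kcal/mol at PBE0-D3(BJ)/def2-SVP, 43.4 kcal/mol at PBE0-D3(BJ)/def2-TZVP and 46.0 kcal/mol at ωB97M-V/def2-TZVP.

I take the shifts one at a time, each against the level that made the geometries. First, set against B3LYP-D3(BJ)/def2-SVP, B3LYP-D3(BJ)/def2-TZVP//B3LYP-D3(BJ)/def2-SVP lowers the barrier, counted from the reactant at its lowest located minimum, by 1.3 kcal/mol, both in electronic energy in the gas phase. Second, set against B3LYP-D3(BJ)/def2-SVP, PBE0-D3(BJ)/def2-SVP//B3LYP-D3(BJ)/def2-SVP lowers the barrier, counted from the reactant at its lowest located minimum, by 3.3 kcal/mol, both in electronic energy in the gas phase. Third, set against B3LYP-D3(BJ)/def2-SVP, PBE0-D3(BJ)/def2-TZVP//B3LYP-D3(BJ)/def2-SVP lowers the barrier, counted from the reactant at its lowest located minimum, by 5.3 kcal/mol, both in electronic energy in the gas phase.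

Where does the step lead, once silicon stands on C2? The step has a reaction energy of 3.3 kcal/mol in electronic energy between the minima at the two ends of the path at B3LYP-D3(BJ)/def2-SVP in the gas phase. The step shows a reaction energy of 2.9 kcal/mol in electronic energy between the minima at the two ends of the path at ωB97M-V/def2-TZVP//B3LYP-D3(BJ)/def2-SVP in the gas phase.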